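At the reactant end of the path, before any bond has started to change, there are two molecules. One is `C1CC1[N+:1](=[CH2:9])[O-:7]`, the other `N#CC[CH:3]=[CH2:6]`. The other end of the path holds a single molecule, `N#CC[C@H:3]1[O:7][N:1](C2CC2)[CH2:9][CH2:6]1`. The step drawn here, read from left to right, is a 1,3-dipolar cycloaddition of a nitrone to an alkene.

Take the nitrone atom by atom. Its central atom is N1, which carries the formal positive charge and has three neighbours. The methylene carbon C9 is joined to it by the drawn double bond. The oxygen O7 is joined to it by a single bond and carries the formal negative charge. The third neighbour is a cyclopropyl group, and this is the one group on N1 beyond the two reacting partners C9 and O7. C9 itself bears two hydrogens and nothing else.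

The alkene has its double bond between C3 and C6. C6 is a terminal methylene carbon with two hydrogens. C3 bears one hydrogen and a methylene group, and that methylene group carries the cyano group, so the cyano group stands next to C3 at one carbon's remove and is not attached to it. Neither the cyano group nor the cyclopropyl ring takes part in the bonds that change.

Two bonds form in this step. C9-C6 joins the methylene end of the nitrone to the methylene end of the alkene, and O7-C3 joins the oxygen to the alkene carbon that bears the side chain. The C9-N1 bond drops to a single bond, and the C6-C3 bond drops to a single bond. The N1-O7 bond is drawn single at both ends of the path. No bond of the drawn structures breaks, and the formal charges on N1 and O7 are gone in the drawn product.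

In the product a ring of five atoms runs from O7 through N1, C9, C6 and C3 back to O7. N1 keeps its cyclopropyl group between the ring atoms O7 and C9. C3 holds its hydrogen and the cyano-bearing methylene group, and it is drawn with a defined configuration. The transition state of this step is exo, and at the saddle point the reacting atoms form a ring of five atoms.

At B3LYP-D3(BJ)/def2-SVP in the gas phase: electronic energies, counted from the complex of the two partners; a bond's progress is the share made of its change in Wiberg bond order between the path's two ends. This step's barrier is 13.2 kcal/mol and its reaction energy -21.5 kcal/mol. The saddle point has C9-C6 at 2.10 Å (bond order 0.45) and O7-C3 at 2.14 Å (bond order 0.33). There the two forming bonds have come 40% of their way on the mean; in its class, 415 steps computed alike, the median is 39% and eight of ten lie between 30% and 42%: this step lies inside that span. Up to a reaction energy of -20.9 kcal/mol, their median, these steps make up the more downhill half, with saddle points at a median of 37%; the other half at 41%: in this class the bonds have come less far at the saddle points of the more downhill steps; this step is of the more downhill half. Its class beside two others computed alike, in the order of their median reaction energies; each gives that median and the median of how far the bonds have come at the saddle points: a 1,3-dipolar cycloaddition of an azide to an alkyne, 145 steps: -66.6 kcal/mol, 22%; this step's class, 415 steps: -20.9 kcal/mol, 39%; an electrocyclic ring opening of a cyclobutene, 210 steps: -9.5 kcal/mol, 45%. In this step's class the bonds have come within 9 points of the class's median in eight of ten or more of the steps: so much to allow for on a next step of the class; less far the more downhill that next step is.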